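Start with what the forecaster could see, and what not. It had the drawn structures, the list of changing bonds, the method and the medium, and no number from any calculation. You can look at the same drawing: `[H]/N=[C:6](C)/[N:3]=[N:4]\[CH:2]=C>>[H]/N=[C:6](\C)[CH:2]=C.[N:4]#[N:3]`. In the reactant `[H]/N=[C:6](C)/[N:3]=[N:4]\[CH:2]=C` the carbon C6 carries an imine nitrogen, a methyl group and the azo nitrogen N3. The other azo nitrogen, N4, is bonded to C2, and C2 belongs to a vinyl group. On the product side you find `[H]/N=[C:6](\C)[CH:2]=C` and `[N:4]#[N:3]`. What has to change? C6-N3 breaks, C2-N4 breaks, and C6-C2 forms. The reacting atoms at the transition state form a ring of four atoms.

How did the forecaster get from there to its guesses? The forecaster mistakenly reasoned that C6 and C2 begin well apart in the reactant, so that the molecule would have to twist before they could bond, when in fact the azo bond is drawn Z and already holds them on the same side. It expected this supposed cost to add to the weakening of two carbon-nitrogen bonds at a stage where the new carbon-carbon bond would give little back. The forecaster thought that both carbons would be helped at the transition state, C6 through its imine nitrogen and C2 through its vinyl group. It reasoned that the gain from forming dinitrogen should pull the barrier down as well. On the lengths, the forecaster expected C2-N4 to be the less stretched of the two breaking bonds. It expected C6-C2 to be long at the transition state, since it thought that the carbon-carbon bond would be slow to build in an extrusion of this kind. The forecaster pictured stretched breaking bonds, a weak new bond and an unfinished triple bond, so it guessed a central transition state.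

Bond orders (Wiberg, IAO basis) and IAO charges are ours, at B3LYP-D3(BJ)/def2-SVP on the geometries of the RGD1 data set. The saddle point and the energies are that set's own: electronic energies at B3LYP-D3/TZVP in the gas phase, each side as the set optimised it, each molecule on its own. The set assigned the saddle point to this reaction with a trained classifier, and it reports no path followed from it at a DFT level.

Now take the geometry of the saddle point, one bond at a time. Where does the new carbon-carbon bond stand? The optimised structure has a C6-C2 distance of 2.19 Å at the transition state. The forecast of 2.35 Å for C6-C2 is 0.16 Å longer than the calculated value. Next you ask about the bond from the vinyl carbon to nitrogen, and the same structure shows a C2-N4 distance of 2.04 Å. On this length, the forecast of 1.85 Å for C2-N4 is 0.19 Å shorter than the calculated value. Set the two breaking bonds side by side: C2-N4 at the transition state, 2.04 Å, is longer than C6-N3, 1.83 Å. So the guess that C2-N4 would be the less stretched of the two does not hold. In bond order, the bond order of C6-N3 at the transition state, 0.48, and that of C2-N4, 0.44, are about the same. Between the two nitrogens the calculation finds a bond order of 2.39 for N3-N4 at the transition state.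

How far has each bond come? For the forming bond, C6-C2 stands at 33% of its change in bond order. For the two breaking bonds, C6-N3 stands at 55% of its change in bond order, and C2-N4 stands at 61% of its change in bond order. Over all of them, the three forming and breaking bonds have made 50% of their change in bond order on average. As to the look of the saddle point, the blind forecast that the transition state would be central holds: the transition state is central.

That leaves the energies. Between the two sides the data set has a reaction energy of -57.0 kcal/mol. For the way back it has a reverse barrier above the separate products that comes to 120.6 kcal/mol. And how high is the forward climb? The saddle point means a 63.6 kcal/mol barrier above the reactant. Here the blind forecast of 36.0 kcal/mol for the barrier lies 27.6 kcal/mol under the calculated value.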